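Study note on `C[C@H:1]1[S:4][CH:2]=[C:7]1OC(F)(F)F>>C/[CH:1]=[C:7](\OC(F)(F)F)[CH:2]=[S:4]`: a methyl group sits on C1, which also carries one hydrogen, a trifluoromethoxy group sits on C7, attached through its oxygen, and C2 carries one hydrogen.

The step drawn here, read from left to right, is a four-electron ring opening of a 2H-thiete.

Left side: a neutral four-membered ring made of one sulfur and three carbons, with one carbon-carbon double bond in it. Right side: an open chain with no ring left, a thioaldehyde whose carbon-sulfur double bond is linked by a single bond to a carbon-carbon double bond. The two sides are isomers, with the same atoms in both.

Bond bookkeeping: S4-C1 breaks, and the ring opens there. S4-C2 rises to a double bond: C2 is the thioaldehyde carbon on the right side, and S4 is the end of the chain. C7-C1 rises to a double bond. C2-C7 drops to a single bond.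

Stereo, as drawn: C1 is a stereocentre on the left, and on the right it is a doubly bonded carbon with no stereocentre. The C7-C1 double bond has a defined geometry in the drawing: the methyl group on C1 stands cis to the oxygen on C7 and trans to C2.

The geometries, the harmonic frequencies and the energies all come from one level, B3LYP-D3(BJ)/def2-SVP in the gas phase; in this class one molecule becomes another; a reaction energy here is the product side's energy less the reactant side's, taken between the reactant and the product, each at its lowest located minimum; free energies are for ideal gases at 298.15 K, each species at 1 atm; the entropy term of a correction is minus that temperature times the change of entropy, so a loss of entropy gives it a plus sign. This step's reaction energy is -8.6 kcal/mol in electronic energy and -9.2 kcal/mol in free energy: a correction of -0.6 kcal/mol. By itself the entropy term is -0.6 kcal/mol: no molecule is gained or lost, so almost none of the free motion becomes vibration, or vibration free motion. Taking every class together, over 17,607 computed steps in which one molecule becomes another, none larger than 26 non-hydrogen atoms, the corrections have their median at +0.1 kcal/mol; -1.6 kcal/mol to +3.1 kcal/mol holds four in five; without a class to go by, the rule by the count of molecules gives the estimate: the electronic reaction energy itself, with a margin of 3.0 kcal/mol. The 106 steps counted for this class have their median correction at -1.0 kcal/mol, and four in five of the corrections lie between -1.6 kcal/mol and -0.2 kcal/mol; this step lies inside that range. The reaction energy in free energy of a further step of this class is estimated as its electronic reaction energy less 1.0 kcal/mol, the margin being 0.8 kcal/mol, and at least four in five of the counted corrections lie that near the median; both margins are on the correction between the two kinds of energy, neither on the level's own error; this class's margin exceeds half of its median correction (0.8 kcal/mol against 1.0 kcal/mol): four in five counted steps are corrected the same way, by anything from -1.6 kcal/mol to -0.2 kcal/mol, so the class's rule gives the sign rather than the amount. This step by the count of molecules: -8.6 kcal/mol unchanged, against -9.2 kcal/mol from the calculation, a gap of 0.6 kcal/mol, inside the count's margin of 3.0 kcal/mol. With the class's median instead, -8.6 kcal/mol less 1.0 kcal/mol makes -9.6 kcal/mol, 0.4 kcal/mol away from the computed -9.2 kcal/mol, inside the class's margin of 0.8 kcal/mol; the nearer estimate is the class's.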